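The groups on and next to the reacting atoms can be read off the drawing of the step: `CC(C)O[C:7](=[O:3])[CH:10]=[C:6]=[O:4].FC(F)(F)[C:9]#[CH:8]>>CC(C)O[c:7]1[o:3][cH:8][c:9](C(F)(F)F)[c:6](=[O:4])[cH:10]1`.

As drawn, from left to right, this step is a [4+2] cycloaddition of an alpha-oxoketene with an alkyne to a 4H-pyran-4-one.

What surrounds the reacting atoms of the first molecule, `CC(C)O[C:7](=[O:3])[CH:10]=[C:6]=[O:4]`? C6 is the ketene carbon, doubly bonded to O4 and to C10. C10 carries one hydrogen and links C6 to C7, the carbon of the ester group. C7 bears the isopropoxy group and is doubly bonded to O3. The two reacting atoms of this molecule, O3 and C6, are the ends of the chain O3, C7, C10, C6.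

What surrounds them in the second molecule, `[CH:8]#[C:9]C(F)(F)F`? The triple bond C8-C9 joins C8, which carries one hydrogen, to C9, which carries the trifluoromethyl group.

Which new bonds join the two molecules? Two bonds form. O3-C8 joins the ester oxygen to the hydrogen-bearing end of the alkyne, and C6-C9 joins the ketene carbon to the alkyne carbon with the trifluoromethyl group.

Which bonds of the chain and the alkyne change as drawn? O3-C7 drops to a single bond, and so does C10-C6. C7-C10 rises to a double bond. C8-C9 drops to a double bond.

What does the product look like? The ring of `CC(C)O[c:7]1[cH:10][c:6](=[O:4])[c:9](C(F)(F)F)[cH:8][o:3]1` has six members: O3, C8, C9, C6, C10 and C7. C6 carries O4 as the ring carbonyl, with the trifluoromethyl group on the neighbouring C9 and the isopropoxy group on C7, beside the ring oxygen O3.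

Every barrier is taken from the separated molecules; the level is B3LYP-D3(BJ)/def2-SVP throughout, and the kind of energy is electronic; the geometries are those optimised in the gas phase, and a solvent model enters by single-point energies on them. In the gas phase this step's barrier is 17.0 kcal/mol; in a conductor-like polarizable continuum model of toluene it is 18.2 kcal/mol; the shift with the change of medium is +1.2 kcal/mol. In the class as counted, 277 steps, the shifts centre on a median of +1.4 kcal/mol, with eight of ten inside +0.8 kcal/mol to +1.8 kcal/mol; this step is one of the counted; it lies within that span. When a further step of the class is taken up, the barrier in the gas phase plus 1.4 kcal/mol serves as the estimate of the one in the conductor-like model of toluene, in most cases within 0.6 kcal/mol, the farthest that the span runs from its median; the margin is on the shift alone, not on how true the continuum model is. Carried out on this step, the rule gives 17.0 kcal/mol plus 1.4 kcal/mol, that is 18.4 kcal/mol; the barrier computed in the conductor-like model of toluene is 18.2 kcal/mol; the gap, 0.2 kcal/mol, lies inside the margin; with nothing added the gap would be 1.2 kcal/mol.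

How often such an estimate holds was counted on some computed cases of the class; for further cases it may hold less often.

B3LYP-D3(BJ)/def2-SVP puts this step's gas-phase barrier too low: on the same geometries ωB97M-V/def2-TZVP gives 24.6 kcal/mol.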